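Both sides of this step carry the same amide link, the same trifluoromethyl benzothiazole and the same palladium. You asked what the alkene does on this metal, and the answer starts at the drawing of the ethylene complex: `[Pd:2]<-1(<-[CH2:3]=[CH2:4]1)([c:1]1cccc(c1)NC(=O)c1nc2c(s1)ccc(c2)C(F)(F)F)(<-[P:6](C)(C)C)[Br:5]>>[Pd:2]<-12(<-[cH]3ccc(NC(c4nc5cc(ccc5s4)C(F)(F)F)=O)c[c:1]13[CH2:3][CH2:4]2)(<-[P:6](C)(C)C)[Br:5]`. Arrows in the drawing mark ligand atoms that lend electrons to the metal, and neighbouring carbons with arrows are held side-on as one unit. The change drawn is an insertion of an alkene into a bond between palladium and an aryl carbon. The ligands on Pd2 at the start include trimethylphosphine and bromide, alongside the aryl ring held through C1 and the ethylene held side-on through C3 and C4. The amide nitrogen sits meta to C1 on that ring. A neural network potential named OrbMol v2 produced both geometries and energies. In the drawing C1-C3 forms while Pd2-C3 breaks and Pd2-C1 loosens. In the final form C4 is the alkyl carbon on palladium, and C3 links it to the ring. On Pd2, C1 lies opposite Br5 at the start and C4 opposite P6 at the end, and no rearranged form was calculated. The alkene starts in the plane of the other ligands, so no turn from an upright form is in the barrier. The ring that moved stays on Pd2 at the end, side-on through C1 and its neighbour.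

The forecaster had the drawing, the kind of step, the method and a note on the starting form, but no number. It took the pairing of the strong carbon donor C1 with the weaker donor Br5 as comfortable, and it reasoned that the phosphine, a strong donor, weakened the metal's hold on the alkene across from it, leaving the alkene less back-bonded, the starting form somewhat raised and the alkene well placed beside the aryl group. Against that it weighed a neutral complex with a bromide that was a strong donor, which left the alkene less activated than in a cationic analogue, and it settled on a moderate barrier. It judged the amide too remote to add crowding and gave it only a faint withdrawing pull on the migrating ring. It pictured the ring keeping its bond to the metal while the new bond grew, through a cyclic arrangement fairly early to mid-way, with the new bond still far from a finished single bond and the old one little altered. For the end it counted an alkene pi bond traded for a carbon-carbon sigma bond, with the ring's ipso and ortho carbons filling the vacant site. It judged that hold weak and the pairing of the new alkyl carbon with the phosphine unfavourable, and it reasoned that these kept the exothermicity moderate.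

Now the calculation. OrbMol v2 imitates ωB97M-V/def2-TZVPD; a small network trained at this level on like steps corrected its electronic energies. Take the energies first. Values are gas-phase electronic energy, measured from the starting form. This step has a barrier of 17.5 kcal/mol. The barrier is that of a single initial conformer. On the barrier the forecaster gave 18.0 kcal/mol, which is 0.5 kcal/mol too high. The step ends 3.4 kcal/mol below its start, which leaves a return barrier of 20.9 kcal/mol. The guess of -12.0 kcal/mol for end minus start was 8.6 kcal/mol too low.

Now follow the atoms that carry the change. At the top of the barrier C1-C3 is 1.94 Å; it is 2.73 Å in the starting form and 1.52 Å in the final form. On C1-C3 at the saddle the forecaster said 2.05 Å, which is 0.11 Å too long. Pd2-C1 goes from 2.01 Å in the starting form to 2.12 Å at the top of the barrier. The guess of 2.12 Å for Pd2-C1 in the transition state met the computed value. Pd2-C3 moves from 2.36 Å through 2.32 Å at the top of the barrier to 2.67 Å. Watch the old alkene link next. C4-C3 is 1.35 Å in the starting form, 1.43 Å at the top of the barrier and 1.52 Å in the final form. Pd2-C4 passes from 2.07 Å at the top of the barrier to 2.03 Å in the final form. The ligands that stayed on palladium finish the picture. At the top of the barrier Pd2-P6 stands at 2.33 Å; it is 2.26 Å in the starting form and 2.41 Å in the final form. Pd2-Br5 is 2.54 Å in the starting form, 2.47 Å at the top of the barrier and 2.45 Å in the final form. In the starting form the angle P6-Pd2-Br5 is 86°, at the top of the barrier 88°, in the final form 88°.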